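The question: how high is the barrier of the step `CC[CH:8]=[N+:4]=[N-:9].CS[C:1]#[C:2]C>>CC[C@H:8]1[N:4]=[N:9][C:2](C)=[C:1]1SC`, given that one saddle point can be quoted as several numbers?

The diazo carbon C8 carries an ethyl group and one hydrogen, and it is bonded to N4, which is bonded to the terminal N9. In the alkyne, C1 carries a methylthio group and C2 a methyl group. The product joins C8 to C1 and N9 to C2, so a ring of five atoms closes: C8, N4, N9, C2 and C1. Two bonds form, C8-C1 and N9-C2. C8-N4 drops to a single bond. C1-C2 stands as a triple bond on the left and as a double bond in the ring. The ethyl group and the hydrogen stay on C8, now a ring carbon.

As drawn, from left to right, this step is a 1,3-dipolar cycloaddition of a diazo compound to an alkyne.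

Three questions are open. How high does the saddle point lie above the separated molecules? What becomes of that number when the count starts at the complex of the two partners? What do other levels give on the same geometries?

The answer keeps to the setting, unless another is named: electronic energy, ωB97M-V/def2-TZVP//B3LYP-D3(BJ)/def2-SVP, the gas phase, with a barrier measured from the separated molecules. For this saddle point the calculation gives a barrier that comes to 13.2 kcal/mol above the separated molecules, in electronic energy at ωB97M-V/def2-TZVP//B3LYP-D3(BJ)/def2-SVP in the gas phase.

The reactant end of the path is a minimum of its own, and it offers a second starting point. The same saddle point also carries a barrier that comes to 17.3 kcal/mol above the complex of the two partners, in electronic energy at ωB97M-V/def2-TZVP//B3LYP-D3(BJ)/def2-SVP in the gas phase. The distance between the two zeros can be read on the geometry's own level as well. Counted from the complex of the two partners the barrier in electronic energy at B3LYP-D3(BJ)/def2-SVP in the gas phase is 5.9 kcal/mol higher than counted from the separated molecules. The depth of the complex is no sharp number here: in a double-zeta basis close partners borrow each other's basis functions, and that lowers both the complex and the transition state by a few kcal/mol against the separated molecules.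

Next comes the level of theory, on unchanged structures. With the saddle point and the minima on both sides kept as optimised at B3LYP-D3(BJ)/def2-SVP, the barrier in electronic energy above the separated molecules in the gas phase comes to 9.7 kcal/mol at B3LYP-D3(BJ)/def2-SVP, 14.9 kcal/mol at M06-2X/def2-TZVP, 9.1 kcal/mol at PBE0-D3(BJ)/def2-SVP, 13.3 kcal/mol at ωB97X-D/def2-SVP and 13.2 kcal/mol at ωB97M-V/def2-TZVP. Set against the level of the geometry, from B3LYP-D3(BJ)/def2-SVP to M06-2X/def2-TZVP//B3LYP-D3(BJ)/def2-SVP the barrier, counted from the separated molecules, rises by 5.2 kcal/mol; both barriers are in electronic energy in the gas phase. The second comparison starts from the same point: from B3LYP-D3(BJ)/def2-SVP to ωB97X-D/def2-SVP//B3LYP-D3(BJ)/def2-SVP the barrier, counted from the separated molecules, rises by 3.6 kcal/mol; both barriers are in electronic energy in the gas phase. A third one completes the set: from B3LYP-D3(BJ)/def2-SVP to PBE0-D3(BJ)/def2-SVP//B3LYP-D3(BJ)/def2-SVP the barrier, counted from the separated molecules, moves by 0.6 kcal/mol: the two values count as about the same; both barriers are in electronic energy in the gas phase.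

Where does the step lead, once the ring has closed? The step has a reaction energy that comes to -50.6 kcal/mol between the minima at the two ends of the path, in electronic energy at B3LYP-D3(BJ)/def2-SVP in the gas phase. The path shows a reaction energy that comes to -54.3 kcal/mol between the minima at the two ends of the path, in electronic energy at ωB97M-V/def2-TZVP//B3LYP-D3(BJ)/def2-SVP in the gas phase.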